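Change one group on the alkyne and leave the rest alone: `C#COC` carries a methoxy group where `C#CC` carries a methyl group. The other partner, `COc1cccc(C(=O)C=C=O)c1`, is the same in both members, with its aryl ring, its ketone and its ketene end. The step as drawn for the methoxy member is `COc1cccc([C:9](=[O:5])[CH:6]=[C:10]=[O:7])c1.CO[C:8]#[CH:2]>>COc1cccc(-[c:9]2[o:5][c:8](OC)[cH:2][c:10](=[O:7])[cH:6]2)c1`. The alkyne offers two carbons, C8 with the group and C2 with its hydrogen. The partner offers the ketone oxygen O5 and the ketene carbon C10. O5-C8 forms and C10-C2 forms. Each product, `COc1cccc(-[c:9]2[cH:6][c:10](=[O:7])[cH:2][c:8](OC)[o:5]2)c1` and `COc1cccc(-[c:9]2[cH:6][c:10](=[O:7])[cH:2][c:8](C)[o:5]2)c1`, has a six-membered ring with one oxygen in it, and the varied group stays on that ring. The group sits directly on C8, an atom that gains a bond.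

Three things are worth asking. What does this one swap do to the barrier? Does it touch the bond at C8, the bond at C2 at the other end of the alkyne, or both? Where does charge sit on the atoms that meet?

Start with the barrier; energies are given in electronic energy at ωB97M-V/def2-TZVP//B3LYP-D3(BJ)/def2-SVP in the gas phase, unless something else is named, and a barrier is counted from the separated molecules. In the calculation, from the methoxy member to the methyl member the barrier in electronic energy above the separated molecules at ωB97M-V/def2-TZVP//B3LYP-D3(BJ)/def2-SVP in the gas phase goes up by 10.1 kcal/mol, from 10.3 kcal/mol to 20.4 kcal/mol.

One note before the bonds: by bond order is meant the Wiberg bond order in the IAO basis, by charge the IAO charge, at B3LYP-D3(BJ)/def2-SVP. The group stands on C8. The bond to ask about next is O5-C8. How far has it come in each transition state? The share of its change in bond order that O5-C8 has made at the transition state of the methoxy member, 3%, is smaller than that at the transition state of the methyl member, 11%. And what of C10-C2, at the other alkyne carbon? The share of its change in bond order that C10-C2 has made at the transition state of the methyl member, 37%, is larger than that at the transition state of the methoxy member, 28%. Within the methoxy member's structure, at the transition state of the methoxy member, C10-C2 is further along than O5-C8, and C10-C2 is further along than O5-C8 at the transition state of the methyl member. On the path as a whole, the transition state is early in both members.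

Where does the step end? Computed from start to finish, the reaction energy in electronic energy between the separate, relaxed molecules of the two sides at ωB97M-V/def2-TZVP//B3LYP-D3(BJ)/def2-SVP in the gas phase for the methyl member, -57.0 kcal/mol, is higher than that for the methoxy member, -68.4 kcal/mol. For a second look at the same pair, the barrier in electronic energy above the separated molecules at B3LYP-D3(BJ)/def2-SVP in the gas phase for the methoxy member, 3.4 kcal/mol, is lower than that for the methyl member, 12.6 kcal/mol.

Now the charges, starting at the carbon with the group. What does C8 carry in each transition state? The charge on C8 at the transition state of the methoxy member, 0.28 e, is more positive than that at the transition state of the methyl member, 0.15 e. And O5, the oxygen of the new bond to C8? The charge on O5 at the transition state of the methyl member, -0.48 e, is more positive than that at the transition state of the methoxy member, -0.51 e. What about C10, the ketene carbon? The charge on C10 at the transition state of the methoxy member, 0.44 e, and that at the transition state of the methyl member, 0.42 e, are about the same. Then C2, the alkyne carbon with the hydrogen: what charge does it carry? The charge on C2 at the transition state of the methyl member, -0.26 e, is more positive than that at the transition state of the methoxy member, -0.32 e.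

Does the barrier go along with the charge on C2 in this pair?

In this pair the lower barrier in electronic energy above the separated molecules at ωB97M-V/def2-TZVP//B3LYP-D3(BJ)/def2-SVP in the gas phase goes with the more negative charge on C2 at the transition state.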